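Notes to self on this step, starting with the groups at the reacting atoms as drawn: `C=[CH:3][N:5](N)C[CH:1]=[O:4]>>C=[CH:3][O:4][CH:1]1C[N:5]1N`. A class means here the same pattern of bonds that form, break or change their order, between the same elements; its members are steps of two public data sets, computed anew. In the reactant, N5 carries three groups: an amino group, a vinyl group joined through C3, and a methylene that links it to C1. C1 is the carbon of an aldehyde group, so it bears one hydrogen, that linking methylene and a double bond to O4. C3 is the inner carbon of the vinyl group, with one hydrogen, a double bond to the terminal methylene and a single bond to N5. O4 is bonded to C1 alone. The reactant is an open-chain substituted hydrazine with no ring anywhere in it.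

Four atoms take part: N5, C1, O4 and C3. Two bonds form and one breaks. N5-C1 forms. C3-O4 forms. N5-C3 breaks, so the vinyl group leaves nitrogen and ends up on oxygen. C1-O4 drops to a single bond. The carbon-carbon double bond of the vinyl group is drawn the same on both sides, and so is the nitrogen-nitrogen bond. At the saddle point the reacting atoms form a ring of four atoms, running N5, C1, O4, C3 around it.

New in the product is a three-membered ring, an aziridine, made of N5, C1 and the linking methylene. N5 keeps its amino group, and C1 keeps its hydrogen and now bears the vinyl group through O4, an ether oxygen between C1 and C3.

The geometries come from B3LYP-D3(BJ)/def2-SVP; the barriers, electronic energies in the gas phase, count from the minimum at the reactant end of the path. +0.1 kcal/mol: by so much this step's barrier moves from B3LYP/def2-SVP, 83.8 kcal/mol, to B3LYP-D3(BJ)/def2-SVP, 83.9 kcal/mol. That move has a median of -0.3 kcal/mol in its class (96 steps computed alike) and runs from -1.0 kcal/mol to +0.2 kcal/mol in eight of ten: this step lies inside that span. Between B3LYP/def2-SVP and B3LYP-D3(BJ)/def2-SVP the class's median move is small, -0.3 kcal/mol: on a next step of this class computed alike it is the allowance that counts: 0.7 kcal/mol around the barrier at B3LYP/def2-SVP with the median added, as in eight of ten or more of these steps. For this step too the sum came within the allowance: 83.5 kcal/mol, 0.4 kcal/mol from its barrier at B3LYP-D3(BJ)/def2-SVP; without the median added the miss is 0.1 kcal/mol; this step is one of the 96 steps counted.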